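`O=[CH:8][OH:7].CN(C)[C:9](O)=[O:1]`

C9-H8 and O1-H7 have to be made and C8-H8 and O7-H7 have to be broken in `O=[CH:8][OH:7].CN(C)[C:9](O)=[O:1]>>O=[C:8]=[O:7].CN(C)[CH:9](O)[OH:1]`: what happens at these atoms, and what barrier does the step carry? The steps classed with this one are steps that start from two molecules, taken from a public data set and computed anew; they share one pattern of bonds with it: a carbon-hydrogen bond forms, a hydrogen-oxygen bond forms, a carbon-hydrogen bond breaks, a hydrogen-oxygen bond breaks, a carbon-oxygen single bond becomes a double bond and a carbon-oxygen double bond becomes a single bond. For the class it counts which bonds change and which of them share an atom, nothing else in the molecules; no member has more than 9 non-hydrogen atoms. The first molecule, `O=[CH:8][OH:7]`, is formic acid. Its C8 carries H8, O7 and a doubly bonded oxygen that bears no label, and O7 carries H7. The second molecule, `CN(C)[C:9](=[O:1])O`, is dimethylcarbamic acid. Its C9 carries a dimethylamino group, a hydroxyl group and the doubly bonded O1. Neither molecule holds a ring as drawn, and neither carries a formal charge. Both hydrogens pass from formic acid to dimethylcarbamic acid: H8 leaves C8 for C9, and H7 leaves O7 for O1. C8-O7 rises to a double bond, and C9-O1 drops to a single bond. At the saddle point the reacting atoms form a ring of six atoms. The products are carbon dioxide, `O=[C:8]=[O:7]`, in which C8 bears two double bonds to oxygen, and `CN(C)[CH:9](O)[OH:1]`, whose C9 now bears the former H8, the dimethylamino group and two hydroxyl groups, one of them O1-H7. Electronic energies in the gas phase, barriers from the separated molecules; both levels on geometries from B3LYP-D3(BJ)/def2-SVP. This step's barrier reads 38.9 kcal/mol at M06-2X/def2-TZVP and 39.1 kcal/mol at ωB97M-V/def2-TZVP, a move by +0.2 kcal/mol. The 30 steps of its class computed alike show +1.1 kcal/mol in the median for that change, eight of ten between +0.3 kcal/mol and +1.7 kcal/mol: this step lies under the lower end of that span. The rule to carry over to a next step of this class computed alike: barrier at M06-2X/def2-TZVP plus the class's median gives the barrier at ωB97M-V/def2-TZVP, within 0.8 kcal/mol for eight of ten or more of the steps counted. Left as it stands, this step's 38.9 kcal/mol at M06-2X/def2-TZVP lies 0.2 kcal/mol from its barrier at ωB97M-V/def2-TZVP; once the median is added the distance is 0.9 kcal/mol (the sum: 40.0 kcal/mol): outside the allowance; for this one step adding the median widens the miss. This step belongs to the 30 steps counted.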